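`COC(=O)C[N:4]=[N+:9]=[N-:6].O=[N+]([O-])c1ccc([N:7]=[C:2]=O)cc1`

What happens to the barrier and the transition state of the ring closure between an azide and an isocyanate when the group on N7 is changed from methyl to 4-nitrophenyl?

Both reactions start from the same azide, `COC(=O)C[N:4]=[N+:9]=[N-:6]`, and both build the same kind of ring. The end nitrogens of the azide, N4 and N6, add across the carbon-nitrogen double bond of the isocyanate, C2 and N7, as drawn for the 4-nitrophenyl partner: `COC(=O)C[N:4]=[N+:9]=[N-:6].O=[N+]([O-])c1ccc([N:7]=[C:2]=O)cc1>>COC(=O)C[n:4]1[n:9][n:6][n:7](-c2ccc([N+](=O)[O-])cc2)[c:2]1=O`. In each reaction N4-C2 forms and N6-N7 forms, C2-N7 and N4-N9 each drop to a single bond, and the product holds a ring of five atoms: N4, N9, N6, N7 and C2. The ester side chain on N4 and the oxygen on C2 are common to both.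

One thing differs: the group on N7, which is 4-nitrophenyl in `O=[C:2]=[N:7]c1ccc([N+](=O)[O-])cc1` and methyl in `C[N:7]=[C:2]=O`. The change therefore sits directly on an atom that gains a bond, and C2, the other isocyanate atom that gains one, stands next to it. Two questions are open. How high is the barrier in each member? And does the change show up in the new bond at N7, in the new bond at its neighbour C2, or in both?

What follows is electronic energy at ωB97M-V/def2-TZVP on geometries from B3LYP-D3(BJ)/def2-SVP in the gas phase, with each barrier counted from the separated molecules, wherever nothing else is named. In the calculation, going from the methyl member to the 4-nitrophenyl member lowers the barrier in electronic energy above the separated molecules at ωB97M-V/def2-TZVP//B3LYP-D3(BJ)/def2-SVP in the gas phase by 5.1 kcal/mol, from 22.6 kcal/mol to 17.5 kcal/mol. For comparison, the barrier in electronic energy above the separated molecules at B3LYP-D3(BJ)/def2-SVP in the gas phase for the methyl member, 19.1 kcal/mol, is higher than that for the 4-nitrophenyl member, 13.9 kcal/mol.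

Now the two transition states. The bond orders are of Wiberg's kind, in the IAO basis, at B3LYP-D3(BJ)/def2-SVP. The transition state is early in both members. The opening question concerns N6-N7, the new bond at the atom that carries the group. How far has it come in each member? The two members are about the same in the mean share of their change in bond order that the two forming bonds have made and the share of its change in bond order that N6-N7 has made, all at the transition state. The other new bond is N4-C2, at the neighbouring carbon. How far has this one come? The share of its change in bond order that N4-C2 has made at the transition state of the 4-nitrophenyl member, 56%, is larger than that at the transition state of the methyl member, 44%.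

Which of the two new bonds is further along within each member? N4-C2 is further along than N6-N7 at the transition state of the 4-nitrophenyl member, and N4-C2 is further along than N6-N7 at the transition state of the methyl member. How evenly do the two bonds change? The synchronicity at the transition state of the 4-nitrophenyl member, 0.43, is smaller than that at the transition state of the methyl member, 0.57.

The end of the step remains to be compared: the reaction energy in electronic energy between the separate, relaxed molecules of the two sides at ωB97M-V/def2-TZVP//B3LYP-D3(BJ)/def2-SVP in the gas phase for the methyl member, -34.8 kcal/mol, is lower than that for the 4-nitrophenyl member, -32.1 kcal/mol.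

Does the progress of N4-C2 at the transition state go along with the barrier in this pair?

In this pair the lower barrier in electronic energy above the separated molecules at ωB97M-V/def2-TZVP//B3LYP-D3(BJ)/def2-SVP in the gas phase goes with the larger share of its change in bond order that N4-C2 has made at the transition state.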